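Which bonds change in the step `CO[C:2]1=[CH:7][CH2:4][C:1](=O)[O:5][CH2:8]1>>CO[C:2]([CH:7]=[CH2:4])=[CH2:8].O=[C:1]=[O:5]`, and how high is its barrier?

The ring of `CO[C:2]1=[CH:7][CH2:4][C:1](=O)[O:5][CH2:8]1` has six atoms: C2, C7, C4, C1, O5 and C8. C2 bears the methoxy group and is double-bonded to C7, which carries one hydrogen. C7 is bonded to C4, a methylene carbon, and C4 is bonded to C1, the carbon of the ester group. C1 bears the carbonyl oxygen and is bonded to the ring oxygen O5. O5 is bonded to C8, a second methylene carbon, and C8 closes the ring at C2. The methoxy group stands on one end of the ring's only carbon-carbon double bond, and each end of that double bond is bonded to one of the two methylene carbons.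

The products show what must happen. `O=[C:1]=[O:5]` contains C1, O5 and the carbonyl oxygen, so the ester group leaves the ring as one unit. Both links of that unit to the carbon skeleton are lost: C4-C1 breaks and C8-O5 breaks. These are the two bonds that break, and no bond forms between atoms that were unbonded in the reactant. The remaining changes are changes of bond order. O5-C1 rises to a double bond, which gives carbon dioxide its second carbon-oxygen double bond. On the carbon side, C4-C7 rises to a double bond, C2-C8 rises to a double bond, and C7-C2 drops to a single bond. The four carbons make up the chain C8, C2, C7, C4 of the diene `[CH2:4]=[CH:7][C:2](=[CH2:8])OC`, which ends in two methylene groups, and the methoxy group stays on C2, an inner carbon of that chain. Every bond that changes lies in the ring.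

Each number in a solvent rests on single points at the gas-phase geometries, in electronic energy at B3LYP-D3(BJ)/def2-SVP, and is set against the gas phase; the barrier is counted from the minimum at the reactant end of the path; up to 0.5 kcal/mol counts as about the same.

The calculation finds a barrier of 39.7 kcal/mol in the gas phase for this step.

In acetonitrile the conductor-like model lowers the barrier by 3.0 kcal/mol and SMD lowers it by 2.4 kcal/mol.

In toluene the conductor-like model lowers the barrier by 1.5 kcal/mol and SMD lowers it by 1.0 kcal/mol.

In the conductor-like model the barrier comes out 1.5 kcal/mol lower in acetonitrile than in toluene.

The charges are IAO charges.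

The labelled atoms are the ring carbons C1, C2, C4, C7 and C8 and the ring oxygen O5: C4-C1 and C8-O5 break, C4-C7, C2-C8 and O5-C1 rise to double bonds, and C7-C2 drops to a single bond.

At the transition state the labelled atoms bear about as much charge, signs aside, as at the reactant end of the path.

In every 100 steps computed alike whose labelled atoms bear about as much charge, signs aside, at the transition state, acetonitrile in the conductor-like model lowers the barrier in 48, raises it in 17 and leaves it about the same in 35: this step belongs to the 48 with the lower barrier; in SMD acetonitrile lowers this step's barrier.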